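`C[O:3][C:9](=O)N[N:5]=[C:7](N)N`

The bonds to be made and broken run among C9, N5, C7 and O3 in this reaction: `C[O:3][C:9](=O)N[N:5]=[C:7](N)N>>C[O:3][C:7](N)(N)[N:5]1N[C:9]1=O`. A class here gathers steps in which the same bonds change; in this step a carbon-nitrogen bond forms, a carbon-oxygen bond forms, a carbon-oxygen bond breaks and a carbon-nitrogen double bond becomes a single bond; its fellow members are steps that start from one molecule, from a public data set, recomputed here. The sorting looks at the changing bonds and at which of them share an atom, at nothing beyond in the molecule; the members hold up to 9 non-hydrogen atoms.

Two bonds have to be made, C9-N5 and C7-O3, and C9-O3 has to break, while C7-N5 drops to a single bond. The reactant is one open chain. At one end stands a methyl carbamate: C9 is a carbonyl carbon that bears the methoxy oxygen O3 and an unlabelled nitrogen with one hydrogen. That nitrogen is bonded to N5, and N5 is doubly bonded to C7, the carbon of a guanidine-type unit with two amino groups. Along the chain, the way from O3 to C7 runs through C9, the unlabelled nitrogen and N5. At the saddle point the reacting atoms form a ring of four atoms. The product holds a new three-membered ring made of C9, N5 and the unlabelled nitrogen. In it, C9 bears the carbonyl oxygen and the two ring nitrogens, and N5 bears C7 as its third neighbour. C7 stands outside the ring and now bears O3, N5 and the two amino groups, all by single bonds, and O3 links C7 to the methyl group.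

Geometries from B3LYP-D3(BJ)/def2-SVP; on them electronic energies in the gas phase, barriers from the minimum at the reactant end of the path. This step's barrier reads 86.0 kcal/mol at M06-2X/def2-TZVP and 82.4 kcal/mol at ωB97M-V/def2-TZVP, a move by -3.6 kcal/mol. In its class, 74 steps computed alike, the same change comes to -2.6 kcal/mol in the median and to between -3.7 kcal/mol and -1.8 kcal/mol in eight of ten: this step lies inside that span. An estimate for a next step of the class computed alike: its barrier at M06-2X/def2-TZVP and the class's median on top, 1.1 kcal/mol either way, for the barrier at ωB97M-V/def2-TZVP; eight of ten or more of the counted steps bear that out. Taken as it is, this step's barrier at M06-2X/def2-TZVP misses the one at ωB97M-V/def2-TZVP by 3.6 kcal/mol; with the median added it reads 83.4 kcal/mol and misses by 1.0 kcal/mol: within the allowance. This step is itself among the 74 steps counted.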